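Let us put the two structures side by side on the board and begin where the forecaster began. The forecaster reasoned that the carbon end of the three-atom unit would seek the unsubstituted methylene end of the alkene. It thought that the oxygen would close onto the carbon bearing the methyl and methylthio groups, where sulfur's lone pair should steady any positive character that develops. From this the forecaster expected one event in which the carbon-carbon contact would be the tighter of the two. It reasoned that the carbon-oxygen contact would stay long, since the substituted carbon should be comfortable at a distance from oxygen. For the height of the climb the forecaster weighed two things. It thought the isopropyl group and the double substitution of the alkene would add some cost, while the sulfur substituent should speed the reaction somewhat. With both new contacts pictured as long and the three-atom unit as only partly bent, the forecaster expected a transition state lying early on the path.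

Now we name things properly: partner A is `CC(C)[C:6]#[N+:5][O-:7]`, which bears N5, C6 and O7, and partner B is `[CH2:3]=[C:4](C)SC`, which bears C3 and C4. Reading the drawing `CC(C)[C:6]#[N+:5][O-:7].CS[C:4](C)=[CH2:3]>>CS[C@@:4]1(C)[O:7][N:5]=[C:6](C(C)C)[CH2:3]1`, we see that C6-C3 forms and O7-C4 forms, and the product is `CS[C@:4]1(C)[CH2:3][C:6](C(C)C)=[N:5][O:7]1`, a five-membered ring holding one nitrogen and one oxygen. The reacting atoms C3, C4, O7, N5 and C6 make a ring of five atoms at the transition state.

We go to geometry before anything else. For the carbon-carbon contact the optimised saddle point has C6-C3 at 2.16 Å at the transition state, on its way to C6-C3 at 1.51 Å at the product end of the path. The blind forecast of 2.20 Å for C6-C3 at the transition state was 0.04 Å too long, which counts as a hit. Turning to the oxygen end, we find O7-C4 at 2.53 Å, against O7-C4 at 1.44 Å at the product end of the path. On this second distance, the blind forecast of 2.50 Å for O7-C4 at the transition state was 0.03 Å too short, which counts as a hit.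

How much bonding do those distances carry? A word on conventions before we answer: bond orders are Wiberg bond orders in the IAO basis and charges are IAO charges, at B3LYP-D3(BJ)/def2-SVP. In these terms C6-C3 has covered 32% of the way to its product bond order at the transition state, and O7-C4 has covered 17% of the way to its product bond order. Averaging is done for us: the two forming bonds have made 24% of their change in bond order on average. As for where the saddle point sits on the path, the blind forecast that the transition state would be early holds: the transition state is early.

What does it cost to reach that geometry? Here we need energies, and the convention is this: what follows is electronic energy at ωB97X-D/def2-TZVP on geometries from B3LYP-D3(BJ)/def2-SVP in the gas phase wherever nothing else is named, with each barrier counted from the separated molecules. Splitting the climb into its parts, the 16.9 kcal/mol of electronic energy to distort partner A, the 4.4 kcal/mol of electronic energy to distort partner B and the electronic interaction energy of -15.7 kcal/mol between them add up to the barrier of 5.6 kcal/mol in electronic energy above the separated molecules at B3LYP-D3(BJ)/def2-SVP in the gas phase. With the larger basis the calculation gives a barrier of 13.3 kcal/mol in electronic energy above the separated molecules at ωB97X-D/def2-TZVP//B3LYP-D3(BJ)/def2-SVP in the gas phase. Against that number, the blind forecast of 13.5 kcal/mol for the barrier in electronic energy above the separated molecules at ωB97X-D/def2-TZVP//B3LYP-D3(BJ)/def2-SVP in the gas phase was 0.2 kcal/mol too high, which counts as a hit.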